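Picture what the forecaster had to work with: the drawn structures, the list of bonds that change, the method and the question. It had no computed energy, no optimised geometry and no bond order. You are in the same position for a moment, so look at the drawings with me.

The whole reaction is `C=CC[N+:9](=[CH2:8])[O-:7].C1CC1[C:6]#[CH:1]>>C=CC[N:9]1[CH2:8][CH:1]=[C:6](C2CC2)[O:7]1`. To fix the names, partner A is `C=CC[N+:9](=[CH2:8])[O-:7]`, which bears O7, C8 and N9, and partner B is `[CH:1]#[C:6]C1CC1`, which bears C1 and C6. What can you read straight off the drawing? C8 is a methylene carbon, doubly bonded to N9, and N9 carries an allyl group and the formally negative O7. C1 is the terminal carbon of the triple bond, and C6 carries a cyclopropyl ring. C8-C1 forms and O7-C6 forms, and the product has a ring of five atoms: O7, N9, C8, C1 and C6.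

How did the forecast go from there? The forecaster reasoned that C8 should be the most open and reactive end of the three-atom unit. It reasoned that C1 should be the most open end of the triple bond. The forecaster thought that the cyclopropyl group would steady a partial positive charge on C6, so the carbon-oxygen contact should still be the longer of the two at the saddle point. The forecaster judged the three-atom unit small and reactive and the triple bond unactivated, so it expected the climb to stay moderate. It also expected some cost for bending the linear triple bond. The forecaster argued that the reaction should release much energy, since two sigma bonds would replace pi bonding, and that the transition state should therefore come early.

Now to the calculation, geometry before energy. How close have C8 and C1 come at the saddle point? The optimised structure has a C8-C1 distance of 2.15 Å at the transition state, against a C8-C1 distance of 1.50 Å at the product end of the path. The blind forecast of 2.20 Å for C8-C1 at the transition state is 0.05 Å longer than the calculated value and counts as a hit. And the contact from oxygen? Here the optimised geometry shows an O7-C6 distance of 2.21 Å, and the ring ends with an O7-C6 distance of 1.37 Å at the product end of the path. On this second distance, the blind forecast of 2.45 Å for O7-C6 at the transition state is 0.24 Å longer than the calculated value.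

A distance is one measure of a bond, and you can ask for another. One convention is needed for it: by bond order is meant the Wiberg bond order in the IAO basis, by charge the IAO charge, at B3LYP-D3(BJ)/def2-SVP. In these terms, C8-C1 has covered 36% of the way to its product bond order at the transition state, and O7-C6 has covered 26% of the way to its product bond order. For the pair as a whole, the two forming bonds have made 31% of their change in bond order on average. Where does that place the saddle point on the path? The blind forecast that the transition state would be early holds: the saddle point is early.

What remains is the height of the climb. You need to know how it is counted: barriers are counted from the complex of the two partners; unless something else is named they are given in electronic energy, in the gas phase, at ωB97M-V/def2-TZVP//B3LYP-D3(BJ)/def2-SVP. For the whole step the computation returns a -46.8 kcal/mol reaction energy in electronic energy between the minima at the two ends of the path at ωB97M-V/def2-TZVP//B3LYP-D3(BJ)/def2-SVP in the gas phase. How high is the saddle point itself? The calculation finds a barrier in electronic energy above the complex of the two partners at ωB97M-V/def2-TZVP//B3LYP-D3(BJ)/def2-SVP in the gas phase that comes to 18.0 kcal/mol. As to that height, the blind forecast of 14.5 kcal/mol for the barrier in electronic energy above the complex of the two partners at ωB97M-V/def2-TZVP//B3LYP-D3(BJ)/def2-SVP in the gas phase lies 3.5 kcal/mol under the calculated value.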